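The forecaster saw the structures, the bonds that change, the level and the medium. It saw no number from the calculation. The reaction as drawn is `FC(F)(F)c1ccc([C:6](=[O:9])/[CH:7]=[C:4](/C(F)(F)F)[O:5][SiH3:1])cc1>>FC(F)(F)c1ccc(/[C:6]([O:9][SiH3:1])=[CH:7]/[C:4](C(F)(F)F)=[O:5])cc1`.

On the left, C4 bears a trifluoromethyl group and the oxygen O5, and O5 carries the silyl group through Si1. C6 bears the aryl ring, which has a second trifluoromethyl group para to C6, and it is doubly bonded to the oxygen O9. C7 joins C4 to C6, so the chain O5, C4, C7, C6, O9 links the two oxygens. On the right, Si1 sits on O9 and O5 is the carbonyl oxygen on C4. O9-Si1 forms and O5-Si1 breaks. Along the chain, C4-O5 rises to a double bond, O9-C6 drops to a single bond, C6-C7 rises to a double bond and C7-C4 drops to a single bond.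

The step drawn here, read from left to right, is a 1,5-shift of a silyl group between the two oxygens of a silyl enol ether of a 1,3-dicarbonyl compound.

The forecaster reasoned that silicon could expand its coordination and hold both oxygens at once. At the transition state, silicon should be roughly trigonal bipyramidal. Both oxygen contacts should be stretched beyond a normal single bond. The forecaster expected the contact to O5 to be slightly shorter than the contact to O9. The forecaster thought that the trifluoromethyl group would favour the silylated, single-bonded oxygen beside it. A carbonyl joined directly to that group should be destabilised, and the product should therefore lie above the reactant. The forecaster argued that the cyclic geometry would keep the transition state nearly symmetric, and it concluded that the position would be central. The forecaster assumed that a soft pentacoordinate silicon would ease the barrier, and that the uphill balance of the step would add to it.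

How stretched are the two contacts? The ends of the path have O5-Si1 at 1.72 Å at the reactant end of the path and O9-Si1 at 1.72 Å at the product end of the path. The computed transition state has O5-Si1 at 1.91 Å at the transition state; the forecast of 1.95 Å for O5-Si1 came out 0.04 Å too long, which counts as a hit. The other oxygen contact of that structure is O9-Si1 at 1.91 Å. The forecast of 2.02 Å for O9-Si1 came out 0.11 Å too long, which counts as a hit. This structure is a saddle point with a single imaginary frequency of 262i cm-1. Of the stretching of the two forming and breaking bonds in the imaginary mode, O9-Si1 makes up 50%; of the stretching of the two forming and breaking bonds in the imaginary mode, O5-Si1 makes up 50%.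

How far have the bonds come? The charges are IAO charges and the bond orders are of Wiberg's kind, in the IAO basis, at B3LYP-D3(BJ)/def2-SVP. Silicon's two contacts appear as O9-Si1 with a bond order of 0.46 at the transition state and O5-Si1 with a bond order of 0.46. The carbon-carbon bonds of the chain appear as C6-C7 with a bond order of 1.28 and C7-C4 with a bond order of 1.41. The carbon-oxygen bonds of the chain appear as C4-O5 with a bond order of 1.39 and O9-C6 with a bond order of 1.40. The three atoms of the moving unit begin with O5 with a charge of -0.51 e at the reactant end of the path, O9 with a charge of -0.44 e and Si1 with a charge of 0.87 e. At the saddle point they carry O5 with a charge of -0.45 e at the transition state, O9 with a charge of -0.46 e and Si1 with a charge of 0.85 e. O9-Si1 stands at 60% of its change in bond order, and O5-Si1 stands at 39% of its change in bond order. On average the two forming and breaking bonds stand at 50% of their change in bond order. The calculation assigns the step a synchronicity of 0.78 at the transition state. The blind forecast that the transition state would be central holds: the transition state is central.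

How high is the step? What follows is electronic energy at ωB97M-V/def2-TZVP on geometries from B3LYP-D3(BJ)/def2-SVP in the gas phase wherever nothing else is named, with each barrier counted from the reactant at its lowest located minimum. The climb comes out as a barrier in electronic energy above the reactant at its lowest located minimum at ωB97M-V/def2-TZVP//B3LYP-D3(BJ)/def2-SVP in the gas phase that comes to 7.0 kcal/mol. The blind forecast of 19.0 kcal/mol for the barrier in electronic energy above the reactant at its lowest located minimum at ωB97M-V/def2-TZVP//B3LYP-D3(BJ)/def2-SVP in the gas phase came out 12.0 kcal/mol too high.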